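Question: how does the double hydrogen shift that turns `NCC=O` into `[H]/N=C/CO` run along its path, where does its transition state lie, and how high is its barrier?

Start with the drawn reactant, `[NH2:1][CH2:7][CH:6]=[O:3]`. N1 is an amino nitrogen that carries H1 and is bonded to C7. C7 is a methylene carbon that carries H7 and is bonded to the aldehyde carbon C6, which bears the carbonyl oxygen O3. In the product, `[H]/[N:1]=[CH:7]/[CH2:6][OH:3]`, the former H1 sits on O3 and the former H7 sits on C6. Four bonds to hydrogen are involved. N1-H1 breaks and O3-H1 forms. C7-H7 breaks and C6-H7 forms. In the drawing C7-N1 rises to a double bond and C6-O3 drops to a single bond. The reacting atoms form a ring of six atoms at the transition state.

What would one expect from these structures alone? The forecaster reasoned that the move of H1 between the two heteroatoms would be the easy part. It reasoned that the shift of H7 between the neighbouring carbons would be costly in its tight arrangement. The forecaster thought that this shift would become bearable only once the oxygen had taken up H1. It therefore expected N1-H1 to change before C7-H7. The path was expected to run in two stages, with the single transition state in the second of them. The forecaster judged that the product would lie above the reactant, so that the transition state should be late. It also expected a barrier made high by the unfavourable nature of a hydrogen shift across a carbon-carbon bond.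

Now the path itself, from the reactant end. Two conventions apply throughout: what follows is electronic energy at B3LYP-D3(BJ)/def2-SVP in the gas phase wherever nothing else is named, with each barrier counted from the minimum at the reactant end of the path; and by bond order is meant the Wiberg bond order in the IAO basis, by charge the IAO charge. Look at the four bonds to hydrogen near the start of the stretch: 2% into the stretch of the path in which the bonds change, the electronic energy at B3LYP-D3(BJ)/def2-SVP in the gas phase stands at 12.3 kcal/mol above the minimum at the reactant end of the path; C6-H7 is 1.73 Å long (bond order 0.08), O3-H1 is 2.16 Å long (0.03), C7-H7 is 1.17 Å long (0.80), N1-H1 is 1.01 Å long (0.89). The next thing to ask is where the top of the profile lies. According to the calculation, the transition state comes at 39% of the stretch of the path in which the bonds change. On its position, the blind forecast that the transition state would be late does not hold: judged by how far the bond changes have come, the transition state is early.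

Which hydrogen is moving there? C7-H7 is further along than N1-H1 at the transition state, and at the transition state, O3-H1 is less advanced than C6-H7. Just beyond the top, look again at H7 between its two carbons and at H1 between nitrogen and oxygen: 51% into the stretch of the path in which the bonds change, the electronic energy at B3LYP-D3(BJ)/def2-SVP in the gas phase stands at 38.2 kcal/mol above the minimum at the reactant end of the path; C6-H7 is 1.19 Å long (bond order 0.72), O3-H1 is 1.91 Å long (0.11), C7-H7 is 1.85 Å long (0.13), N1-H1 is 1.05 Å long (0.77). The midpoints of the individual changes place the two transfers on the path. For H7, C7-H7 is half changed at 25% of the stretch of the path in which the bonds change, and C6-H7 is half changed at 31% of that stretch. For H1, N1-H1 is half changed at 80% of that stretch, and O3-H1 is half changed at 81% of that stretch. As to the sequence, the blind forecast that N1-H1 would change before C7-H7 along the path does not hold: along the path C7-H7 changes before N1-H1. For the two bonds of H1 the computed path says that along the path N1-H1 and O3-H1 change together. The blind forecast that the path would run in two stages does not hold: the path has a single stage.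

There remains the height of the climb. The path has a barrier in electronic energy above the minimum at the reactant end of the path at B3LYP-D3(BJ)/def2-SVP in the gas phase that comes to 39.2 kcal/mol. A single-point energy on the same geometries yields a barrier in electronic energy above the minimum at the reactant end of the path at ωB97M-V/def2-TZVP//B3LYP-D3(BJ)/def2-SVP in the gas phase that comes to 41.6 kcal/mol. Concerning that height, the blind forecast of 52.0 kcal/mol for the barrier in electronic energy above the minimum at the reactant end of the path at B3LYP-D3(BJ)/def2-SVP in the gas phase came out 12.8 kcal/mol too high.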